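I start with the drawing: `[H]/N=[C:7](\[O:2][C:6](=C)[CH3:5])[NH:1]C`. C7 is the hub. It carries an imine nitrogen by a double bond, the oxygen O2, and the nitrogen N1. N1 holds one hydrogen and one methyl group. O2 leads on to C6. C6 bears a terminal methylene by a double bond and the methyl carbon C5.

Now the product: `[H]/N=[C:7](\[O:2][C-:6]=C)[NH+:1](C)[CH3:5]`. C5 has left C6 and sits on N1. So C5-C6 breaks and C5-N1 forms. N1 now has four substituents and a formal positive charge. C6 keeps only O2 and the methylene, and is drawn with a formal negative charge.

I trace the reacting atoms round: N1, C7, O2, C6, C5, and back to N1. That makes five atoms, and at the saddle point they form a ring of five.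

So a methyl group migrates from carbon to nitrogen, and formal charges appear where there were none. How high is the barrier for that? How does the product end compare in energy with the reactant end? And how does each number move when the level changes on the same set of optimised structures?

I fix the convention: what follows is electronic energy at B3LYP-D3(BJ)/def2-SVP in the gas phase wherever nothing else is named, with each barrier counted from the minimum at the reactant end of the path.

I take the geometry's own level. The calculation gives a 110.1 kcal/mol barrier in electronic energy above the minimum at the reactant end of the path at B3LYP-D3(BJ)/def2-SVP in the gas phase. For the two ends of the path it gives a reaction energy in electronic energy between the minima at the two ends of the path at B3LYP-D3(BJ)/def2-SVP in the gas phase that comes to 79.5 kcal/mol.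

Next I keep the basis set and take away the dispersion term. The calculation then gives a 110.8 kcal/mol barrier in electronic energy above the minimum at the reactant end of the path at B3LYP/def2-SVP//B3LYP-D3(BJ)/def2-SVP in the gas phase. As for the shift, going from B3LYP-D3(BJ)/def2-SVP to B3LYP/def2-SVP//B3LYP-D3(BJ)/def2-SVP, in electronic energy in the gas phase, moves the barrier, counted from the minimum at the reactant end of the path, by 0.7 kcal/mol, which counts as about the same. The ends of the path now show a reaction energy in electronic energy between the minima at the two ends of the path at B3LYP/def2-SVP//B3LYP-D3(BJ)/def2-SVP in the gas phase that comes to 79.9 kcal/mol.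

The remaining level changes name in both parts. Here the calculation gives a 112.6 kcal/mol barrier in electronic energy above the minimum at the reactant end of the path at ωB97M-V/def2-TZVP//B3LYP-D3(BJ)/def2-SVP in the gas phase. For the two minima it gives a reaction energy in electronic energy between the minima at the two ends of the path at ωB97M-V/def2-TZVP//B3LYP-D3(BJ)/def2-SVP in the gas phase that comes to 76.9 kcal/mol. Against the starting level, going from B3LYP-D3(BJ)/def2-SVP to ωB97M-V/def2-TZVP//B3LYP-D3(BJ)/def2-SVP, in electronic energy in the gas phase, raises the barrier, counted from the minimum at the reactant end of the path, by 2.5 kcal/mol.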